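`CC[C:6]#[N+:8][CH2-:1].O=C1OC[CH:5]=[CH:4]1>>CC[C:6]1=[N:8][CH2:1][C@H:4]2C(=O)OC[C@@H:5]12`

`[CH:6]#[N+:8][CH2-:1].O=C1OC[CH:5]=[CH:4]1>>O=C1OC[C@H:5]2[CH:6]=[N:8][CH2:1][C@@H:4]12`

Taken from left to right as drawn, each of the two reactions is a 1,3-dipolar cycloaddition of a nitrile ylide to an alkene.

One group is changed between the two: ethyl in the ethyl member, a hydrogen atom in the hydrogen member. The left-hand side of each reaction has two separate molecules. One is the open chain of C1, N8 and C6: a methylene end C1 with the negative formal charge, N8 with the positive one, and a triple bond between N8 and C6. The other is a five-membered cyclic ester with a double bond between C4 and C5 in its ring; C4 is bonded to the carbonyl carbon, C5 to the ring methylene carbon. The right-hand side is one molecule with two five-membered rings that share C4 and C5. In both reactions C6-C5 forms and C1-C4 forms, and these two bonds close the new ring of C1, N8, C6, C5 and C4. C5-C4 drops to a single bond. The triple bond to N8 is a double bond on the right-hand side, and the two formal charges are gone. The changed group sits on C6 on both sides, and C6 is itself an atom whose bonds change.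

Neither the kind of energy nor the medium changes: each number is an electronic reaction energy in the gas phase; reactants and products keep the structures optimised at B3LYP-D3(BJ)/def2-SVP, at whichever level their energy is computed; lower means further towards the negative; at 1.0 kcal/mol or less apart, two reaction energies are too close to call; for both members the reaction energy is taken between the separate, relaxed molecules of the two sides, right-hand side less left-hand side.

The ethyl member has a reaction energy of -72.1 kcal/mol at M06-2X/def2-TZVP, the hydrogen member one of -70.4 kcal/mol, so that the ethyl member lies 1.7 kcal/mol lower.

At ωB97M-V/def2-TZVP the ethyl member shows a reaction energy of -76.2 kcal/mol, the hydrogen member one of -74.0 kcal/mol; the two differ by 2.2 kcal/mol, with the ethyl member the lower.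

Run the hydrogen member's reaction forwards and the ethyl member's backwards, on paper: the energy of that exchange is the hydrogen member's reaction energy less the ethyl member's.

Putting ωB97M-V/def2-TZVP in place of M06-2X/def2-TZVP shifts the ethyl member's reaction energy by -4.1 kcal/mol and the hydrogen member's by -3.6 kcal/mol; the difference between the two changes by 0.5 kcal/mol, from +1.7 kcal/mol to +2.2 kcal/mol.

The count for this class covers 328 pairs built from 315 reactions: this change of level shifts a reaction energy by 3.7 kcal/mol and the difference within a pair by 0.2 kcal/mol, median sizes; in eight pairs out of ten the difference changes by at most 0.4 kcal/mol; a lower member can be named at M06-2X/def2-TZVP in 211 pairs: at ωB97M-V/def2-TZVP the same member is lower in 201, the other in none, and the call is too close in 10; the pairs counted for the class include this pair.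

If a further pair from the class is to be judged, the difference at M06-2X/def2-TZVP serves as the estimate at ωB97M-V/def2-TZVP, to within 0.4 kcal/mol eight times out of ten; of the 211 ranked pairs the ranking survives in 201; single reaction energies are shifted at least twice as much, 3.7 kcal/mol against 0.2 kcal/mol in the median; whether either level is right in itself, these counts do not say.

Carried over unchanged, this pair's difference would be off by 0.5 kcal/mol, outside the 0.4 kcal/mol allowed; at M06-2X/def2-TZVP as at ωB97M-V/def2-TZVP, the lower reaction energy belongs to the ethyl member.

How often such an estimate holds was counted on some computed cases of the class; for further cases it may hold less often.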